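Two bonds have to be made in `C[C:3](=[O:10])[C:6](c1ccncc1)=[C:8]=[O:4].C[C:5]#[C:2]C>>C[c:3]1[o:10][c:5](C)[c:2](C)[c:8](=[O:4])[c:6]1-c1ccncc1`: O10-C5 and C8-C2. No bond is lost outright. What gives way is multiple bonding: O10-C3 drops to a single bond, C6-C8 drops to a single bond, C3-C6 rises to a double bond, and the triple bond C5-C2 drops to a double bond.

The step drawn here, read from left to right, is a [4+2] cycloaddition of an alpha-oxoketene with an alkyne to a 4H-pyran-4-one.

I read the drawing the way I read any route to a ring I want to make. In `C[C:3](=[O:10])[C:6](=[C:8]=[O:4])c1ccncc1`, C3 carries a methyl group and O10, C6 carries the pyridine ring, and C8 carries O4. In `C[C:5]#[C:2]C`, C5 and C2 each carry a methyl group. O10 and C8 are the two ends of the chain that takes up the alkyne. The product `C[c:5]1[o:10][c:3](C)[c:6](-c2ccncc2)[c:8](=[O:4])[c:2]1C` has a six-membered ring made of C3, O10, C5, C2, C8 and C6, with O4 outside the ring as the ketone oxygen.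

What I want from a calculation is a price for this step. The saddle point and the minima on both sides were optimised at B3LYP-D3(BJ)/def2-SVP in the gas phase, and every other level here is a single point on those geometries. How high is the barrier at the level that found the geometries? What do the other levels give for this same saddle point? And how large is the gap between each of them and the first number?

For everything that comes, energies are given in electronic energy at B3LYP-D3(BJ)/def2-SVP in the gas phase, unless something else is named, and a barrier is counted from the separated molecules. The climb to the saddle point comes out as a 15.1 kcal/mol barrier in electronic energy above the separated molecules at B3LYP-D3(BJ)/def2-SVP in the gas phase. A single point on the same basis set returns a 22.9 kcal/mol barrier in electronic energy above the separated molecules at B3LYP/def2-SVP//B3LYP-D3(BJ)/def2-SVP in the gas phase. Next comes a 13.8 kcal/mol barrier in electronic energy above the separated molecules at PBE0-D3(BJ)/def2-SVP//B3LYP-D3(BJ)/def2-SVP in the gas phase, again on that basis set. On a different basis set there is a 22.7 kcal/mol barrier in electronic energy above the separated molecules at M06-2X/def2-TZVP//B3LYP-D3(BJ)/def2-SVP in the gas phase. Two further single points share their functional and differ in basis set, with a 20.0 kcal/mol barrier in electronic energy above the separated molecules at ωB97X-D/6-311+G(d,p)//B3LYP-D3(BJ)/def2-SVP in the gas phase for one and a 22.2 kcal/mol barrier in electronic energy above the separated molecules at ωB97X-D/def2-TZVP//B3LYP-D3(BJ)/def2-SVP in the gas phase for the other.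

Now the product side: what does each level give for the whole step, from the two starting molecules to `Cc1oc(C)c(-c2ccncc2)c(=O)c1C`? The entry to start from is a reaction energy of -62.5 kcal/mol in electronic energy between the separate, relaxed molecules of the two sides at B3LYP-D3(BJ)/def2-SVP in the gas phase. The two other single points on that basis set give a reaction energy of -54.4 kcal/mol in electronic energy between the separate, relaxed molecules of the two sides at B3LYP/def2-SVP//B3LYP-D3(BJ)/def2-SVP in the gas phase and a reaction energy of -70.1 kcal/mol in electronic energy between the separate, relaxed molecules of the two sides at PBE0-D3(BJ)/def2-SVP//B3LYP-D3(BJ)/def2-SVP in the gas phase. On the other basis sets the entries are a reaction energy of -56.7 kcal/mol in electronic energy between the separate, relaxed molecules of the two sides at M06-2X/def2-TZVP//B3LYP-D3(BJ)/def2-SVP in the gas phase, a reaction energy of -58.4 kcal/mol in electronic energy between the separate, relaxed molecules of the two sides at ωB97X-D/6-311+G(d,p)//B3LYP-D3(BJ)/def2-SVP in the gas phase and a reaction energy of -57.6 kcal/mol in electronic energy between the separate, relaxed molecules of the two sides at ωB97X-D/def2-TZVP//B3LYP-D3(BJ)/def2-SVP in the gas phase.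

That leaves the gap between each barrier and the one at the level of the geometries, taken in the same order as before. On the same basis set, going from B3LYP-D3(BJ)/def2-SVP to B3LYP/def2-SVP//B3LYP-D3(BJ)/def2-SVP, in electronic energy in the gas phase, raises the barrier, counted from the separated molecules, by 7.8 kcal/mol. Staying on that basis set, going from B3LYP-D3(BJ)/def2-SVP to PBE0-D3(BJ)/def2-SVP//B3LYP-D3(BJ)/def2-SVP, in electronic energy in the gas phase, lowers the barrier, counted from the separated molecules, by 1.3 kcal/mol. On a different basis set, going from B3LYP-D3(BJ)/def2-SVP to M06-2X/def2-TZVP//B3LYP-D3(BJ)/def2-SVP, in electronic energy in the gas phase, raises the barrier, counted from the separated molecules, by 7.6 kcal/mol. For the remaining pair, going from B3LYP-D3(BJ)/def2-SVP to ωB97X-D/6-311+G(d,p)//B3LYP-D3(BJ)/def2-SVP, in electronic energy in the gas phase, raises the barrier, counted from the separated molecules, by 4.9 kcal/mol, and going from B3LYP-D3(BJ)/def2-SVP to ωB97X-D/def2-TZVP//B3LYP-D3(BJ)/def2-SVP, in electronic energy in the gas phase, raises the barrier, counted from the separated molecules, by 7.1 kcal/mol.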